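Here is `C[C:9]1([CH2:1]N)C[N:6]1[N:7]=[CH2:3]`, the starting molecule of the first reaction, and here is `N=[C:12]=[N:2]/[CH:11]=[CH:5]/N`, the starting molecule of the second reaction. Read them slowly with me, one at a time, and begin with the molecule that holds a ring.

Its ring has three members: the carbon C9, an unlabelled methylene carbon, and the nitrogen N6. C9 carries two further groups, a methyl group and the carbon C1. C1 bears an amino group and two hydrogens, and one of these hydrogens is H1. On the other side of the ring, N6 is tied to a second nitrogen, N7, and N7 holds a double bond to the terminal methylene carbon C3. You can trace a chain that runs H1, C1, C9, N6, N7, C3, and its two ends are a hydrogen and a methylene carbon.

Now the whole change: `C[C:9]1([CH2:1]N)C[N:6]1[N:7]=[CH2:3]>>C/[C:9](C/[N:6]=[N:7]/[CH3:3])=[CH:1]/N`. What is different on the right? H1 has left C1 and sits on C3. In the language of bonds, C1-H1 breaks, and C3-H1 forms. C9-N6 breaks, and the three-membered ring is gone. One bond forms and two break. The other three changes are changes of bond order. C9-C1 rises to a double bond, N6-N7 rises to a double bond, and C3-N7 drops to a single bond. The product is an open chain. C3 is now a methyl group on N7, and the two nitrogens share a double bond. N6 hangs on the methylene carbon that used to be in the ring. C9 and C1 make up an alkene, C9 keeps its methyl group, and C1 keeps its amino group. The six atoms H1, C1, C9, N6, N7 and C3 form a ring of six at the transition state.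

Turn to the second reaction. Its starting molecule is an open chain, and you can walk along it from end to end. At one end an imino nitrogen with one hydrogen is doubly bonded to C12, and C12 is doubly bonded again to N2, which gives two cumulated double bonds at one carbon. N2 is singly bonded to C11, C11 holds a double bond to C5, and C5 bears an amino group. C11 and C5 carry one hydrogen each.

The whole change is `N=[C:12]=[N:2]/[CH:11]=[CH:5]/N>>[H]/N=[C:12]1\[N:2]=[CH:11][CH:5]1N`. What is there at the end that was not there at the start? C5-C12 forms, the one new bond of the drawing. Every other change is a change of bond order. C11-C5 drops to a single bond, C11-N2 rises to a double bond, and N2-C12 drops to a single bond. The result is a ring of four members, C12, N2, C11 and C5. C12 keeps its double bond to the imino nitrogen, which now stands outside the ring, and C5 keeps its amino group and its hydrogen. The four named atoms form a ring of four at the transition state.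

Set the two side by side, and start with what they share. Each molecule is built of carbon, nitrogen and hydrogen alone. Each has a carbon-nitrogen double bond at the start that is drawn single at the end, and each has a bond drawn single at the start that is drawn double at the end. Each keeps its amino group untouched, on a carbon that takes part in the change. In each the reacting atoms form a ring at the transition state, of six atoms in the first reaction and of four in the second reaction.

Then the differences. In the first reaction a ring of three is opened and the product is a chain. In the second reaction a chain is closed and the product is a ring of four. The first molecule has a nitrogen-nitrogen bond and a methyl group, and the second has neither. In much else they differ too, and the drawings show it. Of the points on which you can sort them, keep one in mind: in the first reaction a hydrogen is among the atoms whose bonds form or break, in the second reaction none is; both start from one molecule and end as one.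

Each barrier is counted from the minimum at the reactant end of the path; all stand at ωB97M-V/def2-TZVP on geometries from B3LYP-D3(BJ)/def2-SVP in the gas phase. Temperature 298.15 K; zero-point and thermal terms from a frequency calculation at B3LYP-D3(BJ)/def2-SVP. The first reaction's barrier in kcal/mol: electronic energy 38.8; with zero-point energy 35.8; enthalpy 35.3; free energy (harmonic, 1 atm) 36.6; free energy (low modes after Grimme, 1 M) 36.4. From electronic energy to free energy, the second reaction's barrier in kcal/mol reads 38.1 (electronic energy), 37.3 (zero-point energy added), 36.7 (enthalpy), 38.2 (free energy, harmonic, 1 atm), 38.1 (free energy, low modes after Grimme, 1 M). From 1 atm to 1 M neither free-energy barrier moves: in each reaction one species becomes one saddle point. The low modes' treatment after Grimme moves the first reaction's barrier by about -0.1 and the second's by about -0.1 kcal/mol in the last step, apart from the standard state.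

For the hydrogen shift with its ring opening and for the ring closure, with zero-point energy the first reaction's barrier changes by -3.0 and the second reaction's by -0.8 kcal/mol: the lower step, by 2.2 kcal/mol, is the first reaction's. Count the bonds to hydrogen off the drawings, eleven in the molecule with the three-membered ring and five in the open chain: the first reaction has eleven modes above 2,500 cm-1 in the reactant and ten at the saddle point; the second has five and five; in both the first count equals the number of bonds to hydrogen atoms; the first reaction has one such mode fewer at its saddle point and one bond to hydrogen that breaks, C1-H1; the second reaction has none fewer and none that breaks. With the moving hydrogen of the one and the resting hydrogens of the other in view, the modes above 2,500 cm-1 move the first reaction's barrier by -4.3 and the second's by -0.2 kcal/mol: the first reaction's part is the lower by 4.1 kcal/mol; all other modes together move the first's by +1.3 and the second's by -0.6 kcal/mol. Take your own pair, a hydrogen shift beside a ring closure: in this pair, as in 79 of 100 of its kind, the lower zero-point step is that of the reaction with a hydrogen among the atoms whose bonds form or break. The modes above 2,500 cm-1 are the stretches of the bonds to hydrogen; in the first reaction the one such bond that breaks has no stretch of that kind at the saddle point: it has become the motion over the barrier, which carries no zero-point energy: so the first reaction's barrier with zero-point energy falls. Return to the hydrogen that goes from one carbon to another while the three-membered ring opens: among the 830 reactions from one molecule, where a hydrogen goes from carbon to carbon, the zero-point step has a median of -3.7 and its first and last tenth at -5.2 and -2.7 kcal/mol: the first reaction's, -3.0 kcal/mol, lies between these two tenths. Next, the chain that becomes a ring of four members: among the 2,894 reactions from one molecule with no hydrogen among the atoms whose bonds form or break, whose changing bonds close a ring of four, the zero-point step has a median of -1.9 and its first and last tenth at -3.3 and -0.8 kcal/mol: the second reaction's, -0.8 kcal/mol, lies just at the last of these two tenths. Put the two reactions next to each other at the end: the two barriers, within 1.0 kcal/mol of each other in electronic energy, lie 1.7 kcal/mol apart in free energy (low modes after Grimme, 1 M), the second reaction's the higher.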